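Let us start with what sits on the reacting atoms. Here is the ring that all four members share, `Cl[c:8]1o[cH:9][cH:5][cH:6]1`: C8 carries the chlorine, C9 carries a hydrogen, and the ring oxygen links the two of them. C8 is bonded to C6, C9 is bonded to C5, and C5 and C6 are bonded to each other. In the 2-chlorophenyl member the partner is the aldehyde `Clc1ccccc1[CH:3]=[O:1]`, where C3 is the carbonyl carbon, O1 is the carbonyl oxygen, and the 2-chlorophenyl group sits on C3.

We draw the whole change for that member: `Cl[c:8]1o[cH:9][cH:5][cH:6]1.Clc1ccccc1[CH:3]=[O:1]>>Clc1ccccc1[C@H:3]1[C@@:8]2(Cl)O[C@H:9]([CH:5]=[CH:6]2)[O:1]1`. Two bonds form, C8-C3 and C9-O1, and the reacting atoms form a ring of six atoms at the transition state. As drawn, C3-O1 drops to a single bond, C8-C6 and C5-C9 each drop to a single bond, and C6-C5 rises to a double bond. C8 keeps its chlorine and C9 keeps its hydrogen. The same bonds change in all four members, and the labels mean the same atoms in each. Only the group on C3 differs.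

That group sits directly on a reacting carbon, two bonds from O1. In `[O:1]=[CH:3]C1OCCO1`, the 1,3-dioxolan-2-yl member, the atom on C3 is a carbon bearing two oxygens, and all three belong to a five-membered ring. In `CC(=O)OC[CH:3]=[O:1]`, the acetoxymethyl member, the atom on C3 is a methylene carbon bearing one oxygen, and that oxygen belongs to the ester group. In `COC([CH:3]=[O:1])OC`, the dimethoxymethyl member, the atom on C3 again bears two oxygens, each carrying a methyl group, and there is no ring. The 2-chlorophenyl member has a benzene ring carbon on C3, with the chlorine on the neighbouring ring carbon. So three members have oxygen on the carbon next to C3, two of them a pair of oxygens, and one member has a carbon ring there.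

What should these groups do to the barrier? From the structures alone the forecaster reasoned that the furan would be the electron-rich partner and that the barrier would fall as the aldehyde carbonyl became poorer in electrons. It reasoned that two oxygens on the carbon next to C3 would withdraw most strongly, and that the compact cyclic acetal would give the 1,3-dioxolan-2-yl member the lowest barrier. The dimethoxymethyl member should come next, with its two free methyl groups in the way of the incoming furan. With only one oxygen on the carbon next to C3, the acetoxymethyl member should withdraw less and should have a higher barrier. The forecaster expected that the 2-chlorophenyl member would have the highest barrier. It reasoned that the conjugation of the carbonyl with the ring would be lost as C3 became tetrahedral, and that the chlorine would twist the ring.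

Before any numbers we settle the terms: the setting, unless another is named: electronic energy, ωB97M-V/def2-TZVP//B3LYP-D3(BJ)/def2-SVP, the gas phase, with a barrier measured from the separated molecules. The members are compared by their exo transition states, and the endo ones are left out. In the calculation, the blind forecast that the barriers would rise in the order the 1,3-dioxolan-2-yl member, the dimethoxymethyl member, the acetoxymethyl member and the 2-chlorophenyl member does not hold: in rising order of the barrier in electronic energy above the separated molecules at ωB97M-V/def2-TZVP//B3LYP-D3(BJ)/def2-SVP in the gas phase: the 1,3-dioxolan-2-yl member, 21.1 kcal/mol, and the dimethoxymethyl member, 22.1 kcal/mol, about the same; the 2-chlorophenyl member, 23.4 kcal/mol; the acetoxymethyl member, 25.0 kcal/mol. The computed spread is a range of 3.9 kcal/mol between the lowest and the highest value of the barrier in electronic energy above the separated molecules at ωB97M-V/def2-TZVP//B3LYP-D3(BJ)/def2-SVP in the gas phase in the series. Next to it we write a range of 4.5 kcal/mol between the lowest and the highest value of the barrier in electronic energy above the separated molecules at B3LYP-D3(BJ)/def2-SVP in the gas phase in the series.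

What else moves from member to member? We take the reaction energies to begin with. For the four reactions as computed, in rising order of the reaction energy in electronic energy between the separate, relaxed molecules of the two sides at ωB97M-V/def2-TZVP//B3LYP-D3(BJ)/def2-SVP in the gas phase: the 1,3-dioxolan-2-yl member, -3.8 kcal/mol, and the dimethoxymethyl member, -3.8 kcal/mol, about the same; the acetoxymethyl member, -1.5 kcal/mol; the 2-chlorophenyl member, 0.1 kcal/mol. Does the reaction energy go along with the barrier here? Among the four members, in four of the five pairs that differ in both, the lower barrier in electronic energy above the separated molecules at ωB97M-V/def2-TZVP//B3LYP-D3(BJ)/def2-SVP in the gas phase goes with the lower reaction energy between the separate, relaxed molecules of the two sides, in the other one with the higher.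

Now to the transition state, and the C8-C3 distance. In the optimised structures, in rising order of the length of C8-C3 at the transition state: the 1,3-dioxolan-2-yl member, 1.90 Å; the dimethoxymethyl member, 1.94 Å, and the acetoxymethyl member, 1.95 Å, about the same; the 2-chlorophenyl member, 2.01 Å. Does the C8-C3 distance go along with the barrier? Among the four members, in three of the four pairs that differ in both, the lower barrier in electronic energy above the separated molecules at ωB97M-V/def2-TZVP//B3LYP-D3(BJ)/def2-SVP in the gas phase goes with the shorter C8-C3 distance at the transition state, in the other one with the longer; in one further pair the barrier differs though that distance does not.

The other new bond is C9-O1. For this bond, in the computed structures, in rising order of the length of C9-O1 at the transition state: the 2-chlorophenyl member, 1.85 Å; the acetoxymethyl member, 1.98 Å, and the dimethoxymethyl member, 1.99 Å, about the same; the 1,3-dioxolan-2-yl member, 2.03 Å. Does the C9-O1 distance go along with the barrier? Among the four members, in three of the four pairs that differ in both, the lower barrier in electronic energy above the separated molecules at ωB97M-V/def2-TZVP//B3LYP-D3(BJ)/def2-SVP in the gas phase goes with the longer C9-O1 distance at the transition state, in the other one with the shorter; in one further pair the barrier differs though that distance does not.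

Distances are one measure, and how far each bond has come is another. By bond order is meant the Wiberg bond order in the IAO basis, at B3LYP-D3(BJ)/def2-SVP. The calculation finds that C8-C3 stands at 56% of its change in bond order at the transition state of the 2-chlorophenyl member, and C8-C3 stands at 60% of its change in bond order at the transition state of the 1,3-dioxolan-2-yl member. Then C8-C3 stands at 58% of its change in bond order at the transition state of the acetoxymethyl member, and C8-C3 stands at 58% of its change in bond order at the transition state of the dimethoxymethyl member. For the other new bond, in rising order of the share of its change in bond order that C9-O1 has made at the transition state: the 1,3-dioxolan-2-yl member, 38%, and the dimethoxymethyl member, 41%, and the acetoxymethyl member, 42%, about the same; the 2-chlorophenyl member, 51%.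

Two members now get a line of their own on the board. At the transition state of the 2-chlorophenyl member, C8-C3 and C9-O1 are about equally far along. At the transition state of the 1,3-dioxolan-2-yl member, C8-C3 is further along than C9-O1. On the place of the saddle point along the path, the transition state is central in all four members.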